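Both paths start from the same two molecules and build the same kind of ring. The diene `O=S(=O)(c1ccccc1)/[CH:1]=[CH:3]/[CH:9]=[CH2:6]` carries the phenylsulfonyl group on C1, and its four-carbon chain runs C1, C3, C9, C6, ending in a methylene at C6. The alkyne `N#C[C:8]#[CH:4]` carries the cyano group on C8, and C4 bears a hydrogen. Each end of the chain has to bond to one alkyne carbon, so two new bonds form on each path and a six-membered ring closes. In either product C9-C3 rises to a double bond, while C3-C1 and C6-C9 each drop to a single bond. C8-C4 ends up as a double bond.

The pairing is what differs, and for anyone planning a synthesis that pairing is the whole question. The meta path forms C6-C8 and C1-C4: `O=S(=O)(c1ccccc1)/[CH:1]=[CH:3]/[CH:9]=[CH2:6].N#C[C:8]#[CH:4]>>N#C[C:8]1=[CH:4][C@@H:1](S(=O)(=O)c2ccccc2)[CH:3]=[CH:9][CH2:6]1`. The ortho path forms C6-C4 and C1-C8: `O=S(=O)(c1ccccc1)/[CH:1]=[CH:3]/[CH:9]=[CH2:6].N#C[C:8]#[CH:4]>>N#C[C:8]1=[CH:4][CH2:6][CH:9]=[CH:3][C@H:1]1S(=O)(=O)c1ccccc1`. In the ortho product C1 and C8, the two carbons that bear the groups, are ring neighbours. In the meta product C4 stands between them.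

That leaves two isomers from one pair of starting materials, and three things to ask. How far has each new bond come at its transition state? How high is each barrier? What sets the two transition states apart?

At both transition states the reacting atoms form a ring of six atoms. To follow the new bonds we need a yardstick: bond orders are Wiberg bond orders in the IAO basis, at B3LYP-D3(BJ)/def2-SVP. For the meta pairing, C6-C8 has covered 25% of the way to its product bond order at the meta transition state, and C1-C4 has covered 34% of the way to its product bond order. Turning to the ortho pairing, C6-C4 has covered 44% of the way to its product bond order at the ortho transition state, and C1-C8 has covered 15% of the way to its product bond order.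

Now for the heights of the two barriers. Here, unless something else is named, barriers are counted from the separated molecules and given in electronic energy, in the gas phase, at ωB97M-V/def2-TZVP//B3LYP-D3(BJ)/def2-SVP. Setting the two paths side by side, going from the ortho path to the meta path lowers the barrier in electronic energy above the separated molecules at ωB97M-V/def2-TZVP//B3LYP-D3(BJ)/def2-SVP in the gas phase by 6.3 kcal/mol, from 24.4 kcal/mol to 18.1 kcal/mol. As the answer to the fork, the meta path is favoured over the ortho path, of the paths computed.

What about the products themselves? The reaction energy in electronic energy between the separate, relaxed molecules of the two sides at ωB97M-V/def2-TZVP//B3LYP-D3(BJ)/def2-SVP in the gas phase on the ortho path, -69.1 kcal/mol, and that on the meta path, -68.4 kcal/mol, are about the same.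

Next, the transition states. Where along its path does each one stand? The transition state is early in both paths. How much bond making has happened by then? The mean share of their change in bond order that the two forming bonds have made at the ortho transition state, 30%, and that at the meta transition state, 29%, are about the same.

Do the two new bonds keep pace with each other within a transition state? The synchronicity at the ortho transition state, 0.51, is smaller than that at the meta transition state, 0.85. And which of the ortho pair has come further? C6-C4 is further along than C1-C8 at the ortho transition state.

How far does the gap hang on the method? The barrier in electronic energy above the separated molecules at B3LYP-D3(BJ)/def2-SVP in the gas phase on the ortho path, 14.9 kcal/mol, is higher than that on the meta path, 10.8 kcal/mol.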